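The bonds that have to be made and broken are named by the atom labels of the reaction `C=C[C:1]#[N+:7][O-:4].c1coc([C:6]#[N:3])n1>>C=C[c:1]1[n:7][o:4][c:6](-c2ncco2)[n:3]1`. As drawn, from left to right, this step is a 1,3-dipolar cycloaddition of a nitrile oxide to a nitrile. Two bonds form, C1-N3 and O4-C6, and neither side of the drawing shows a pair of atoms parted entirely. The nitrile oxide `C=C[C:1]#[N+:7][O-:4]` brings a chain of three reacting atoms: C1, N7 and O4. C1 is joined to N7 by a triple bond, N7 carries the formal positive charge, and O4, bonded to N7 alone, carries the formal negative charge. Beyond the reacting atoms, C1 bears a vinyl group, whose carbon-carbon double bond stands unchanged on both sides of the reaction. The partner `[N:3]#[C:6]c1ncco1` is an oxazole with a cyano group on the ring carbon that lies between the ring oxygen and the ring nitrogen. Its reacting atoms are the two atoms of the cyano group: C6, bonded to the oxazole, and the terminal atom N3, joined to C6 by a triple bond. The oxazole ring itself is drawn alike in reactant and product. C1 and O4 are the two ends of the chain, and they meet the cyano group crosswise: the carbon end C1 bonds to the nitrogen N3, and the oxygen end O4 bonds to the carbon C6. C1-N7 and N3-C6 still link the same atoms in the product, and neither is drawn as a triple bond there. N7 and O4 also stay joined. The product `C=C[c:1]1[n:7][o:4][c:6](-c2ncco2)[n:3]1` holds a new oxadiazole ring closed by C1-N3 and O4-C6 and carries no formal charges; C1 bears the vinyl group and C6 the oxazole. Both barriers count from the separated molecules, at B3LYP-D3(BJ)/def2-SVP in the gas phase, with geometries and harmonic frequencies of that level; in this class two molecules meet at the saddle point. Zero-point energy is what a molecule's vibrations keep at absolute zero; a barrier takes in its change from starting point to saddle point. This reaction's barrier: 9.1 kcal/mol in electronic energy, 9.8 kcal/mol with zero-point energy; the correction is +0.7 kcal/mol. 56 reactions counted for the class: a median correction of +0.7 kcal/mol, four in five between +0.4 kcal/mol and +1.2 kcal/mol. Adding 0.7 kcal/mol to the electronic barrier of each of these reactions gave the one with zero-point energy to within 0.5 kcal/mol in at least four cases in five: the margin to keep. For this reaction the sum is 9.8 kcal/mol, the computed barrier 9.8 kcal/mol: a gap of 0.0 kcal/mol, inside the margin.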